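Which groups sit at the reacting atoms? In the diazo compound `[N-:3]=[N+:7]=[CH:4]c1ccccc1`, C4 carries a phenyl group and one hydrogen. C4 is joined to the central nitrogen N7, which bears a formal plus charge, and N7 is joined to the terminal nitrogen N3, which bears a formal minus charge. In the thiocarbonyl compound `C[C:6](C)=[S:5]`, C6 carries two methyl groups and is double-bonded to S5.

What is the reaction as drawn? It is `c1ccc([CH:4]=[N+:7]=[N-:3])cc1.C[C:6](C)=[S:5]>>C[C:6]1(C)[N:3]=[N:7][C@H:4](c2ccccc2)[S:5]1`.

As drawn, from left to right, this step is a 1,3-dipolar cycloaddition of a diazo compound to a thiocarbonyl group.

Which bonds change? Two bonds form: C4-S5 joins the diazo carbon to sulfur, and N3-C6 joins the terminal nitrogen to the thiocarbonyl carbon. C4-N7 drops to a single bond, and S5-C6 drops to a single bond.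

What does the product contain? The product `C[C:6]1(C)[N:3]=[N:7][C@H:4](c2ccccc2)[S:5]1` is a ring of five atoms in which S5 stands between C4 and C6, and it carries no formal charges. In this ring, C4 bears the phenyl group and one hydrogen and is a stereocentre, drawn with one configuration.

The structures are the gas-phase ones throughout, and a solvent model is laid on them in single-point calculations; barriers are heights above the separated molecules; all barriers rest on electronic energies from B3LYP-D3(BJ)/def2-SVP.

This step has a barrier of 2.6 kcal/mol in the gas phase and one of 3.5 kcal/mol in a conductor-like polarizable continuum model of acetonitrile, a shift of +0.9 kcal/mol with the change of medium.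

Among the steps counted for the class, 46 in all, this change of medium moves the barrier by +1.8 kcal/mol in the median; +0.8 kcal/mol to +2.6 kcal/mol covers eight of ten steps; this step is one of the counted; it lies within that span.

Turning to a further step of this class, the barrier in the gas phase plus 1.8 kcal/mol serves as the estimate of the one in the conductor-like model of acetonitrile, plus or minus 1.0 kcal/mol (so far does the span reach from its median); what the margin covers is the shift's spread among the counted steps, not a model's error; at 1.0 kcal/mol the margin is over half of the median's 1.8 kcal/mol: the rule says which way the barrier shifts rather than how far.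

Carried out on this step, the rule gives 2.6 kcal/mol plus 1.8 kcal/mol, that is 4.4 kcal/mol, while the conductor-like model of acetonitrile gives 3.5 kcal/mol, a distance of 0.9 kcal/mol, inside the margin; with nothing added the gap would be the same, 0.9 kcal/mol.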